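I start with the drawing. The reaction as drawn is `C[C:8](=[NH:2])[CH3:9].[H]/[N:1]=[C:3](/C)N>>C[C:8]([NH:2][NH:1][CH:3](C)N)=[CH2:9]`.

Now the groups. C8 carries a methyl group, and C9 is a second methyl carbon on C8, with H9 as one of its hydrogens. C8 is double-bonded to N2, and N2 holds one hydrogen. In the other partner, C3 carries a methyl group and an amino group. C3 is double-bonded to N1, and N1 also holds one hydrogen.

What has to happen? I compare the two sides and commit to a count: two bonds form and one breaks. N1-N2 forms. C3-H9 forms. C9-H9 breaks. C9-C8 rises to a double bond. C8-N2 drops to a single bond. C3-N1 drops to a single bond. On the right, C3 holds its methyl group, its amino group, N1 and the former H9. At the transition state the reacting atoms form a ring of six atoms: C9, H9, C3, N1, N2 and C8.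

Next comes the forecast, made from these structures alone. The forecaster reasoned that every feature of these partners worked against an easy barrier. The forecaster thought the methyl hydrogens on C9 were only weakly activated. The forecaster argued that the amino and methyl groups on C3 made the double bond to N1 electron rich and a poor acceptor of the hydrogen. The forecaster reasoned that the step traded two strong carbon-nitrogen double bonds for a weak nitrogen-nitrogen single bond and a carbon-carbon double bond. The transition state should then sit late, with the new bonds largely formed and C9-H9 well stretched. The forecaster concluded that the barrier would be high.

On timing, the forecaster judged N1 the most nucleophilic site. N2 was thought to be electrophilic enough for N1-N2 to begin forming before H9 moved, though taking N2 for an electrophile was probably a mistake, since the electrophilic end of a plain imine is the carbon. H9 would leave C9 for C3 only afterwards. The forecaster pictured one transition state joining two distinct phases of bond change.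

Now I leave the drawing and turn to the calculation. I fix the terms once. Energies are given in electronic energy at B3LYP-D3(BJ)/def2-SVP in the gas phase, unless something else is named, and a barrier is counted from the complex of the two partners. Bond orders are Wiberg bond orders in the IAO basis and charges are IAO charges.

I go straight to the top of the climb. Where does it sit? The transition state lies at 36% of the stretch of the path in which the bonds change.

There I look at H9, held between C9 and C3, and at the gap between N1 and N2. 36% into the stretch of the path in which the bonds change, the electronic energy at B3LYP-D3(BJ)/def2-SVP in the gas phase stands at 69.7 kcal/mol above the complex of the two partners; C3-H9 is 1.25 Å long (bond order 0.59), N1-N2 is 1.98 Å long (0.50), C9-H9 is 1.55 Å long (0.31). At the transition state, C9-H9 and C3-H9 are about equally far along.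

Now the height of that point. The calculation gives a barrier in electronic energy above the complex of the two partners at B3LYP-D3(BJ)/def2-SVP in the gas phase that comes to 69.7 kcal/mol. Beside it stands a barrier in electronic energy above the complex of the two partners at ωB97M-V/def2-TZVP//B3LYP-D3(BJ)/def2-SVP in the gas phase that comes to 75.7 kcal/mol. The blind forecast of 40.0 kcal/mol for the barrier in electronic energy above the complex of the two partners at B3LYP-D3(BJ)/def2-SVP in the gas phase came out 29.7 kcal/mol too low.

I stay with the saddle point for one more question. Position next: the blind forecast that the transition state would be late does not hold: judged by how far the bond changes have come, the transition state is central.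

Do the bonds change together or one after the other? I take the three bonds in turn and note where each passes its midpoint. C9-H9 reaches half of its change at 31% of the stretch of the path in which the bonds change; C3-H9 reaches half of its change at 31% of that stretch; N1-N2 reaches half of its change at 37% of that stretch. The blind forecast that the path would run in two stages does not hold: along the path the bonds change in one stage. Concerning the sequence, the forecast that N1-N2 would change before C9-H9 along the path has the numbers leaning against it: they put C9-H9 ahead, though not by enough on every measure for a firm call.

I walk on toward the product side. The same three bonds are what I look at. 98% into the stretch of the path in which the bonds change, the electronic energy at B3LYP-D3(BJ)/def2-SVP in the gas phase stands at 49.1 kcal/mol above the complex of the two partners; C3-H9 is 1.10 Å long (bond order 0.88), N1-N2 is 1.48 Å long (0.95), C9-H9 is 2.01 Å long (0.04). The point at 98% of that stretch is not the path's end: its energy stands 20.5 kcal/mol above the minimum at the product end of the path. The step carries a reaction energy in electronic energy between the minima at the two ends of the path at B3LYP-D3(BJ)/def2-SVP in the gas phase that comes to 28.6 kcal/mol.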